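How close can a forecast made from the structures alone come to a calculated transition state?

Let us begin with what the forecaster could see: the two structures, the bonds that change, the level, the medium and the question put to it. It could see no number of the calculation. You can look at the same starting point now. The step as drawn is `CCC[C@@H:7]([CH:6]=[CH2:8])[O:5][C:1](OC)=[CH2:4]>>CCC/[CH:7]=[CH:6]\[CH2:8][CH2:4][C:1](OC)=[O:5]`.

As drawn, from left to right, this step is a Claisen-type [3,3]-sigmatropic rearrangement of an allyl vinyl or allyl aryl ether, sulfide or amine.

Read the left side atom by atom. C1 carries a methoxy group, has a double bond to the methylene end C4 and has a single bond to O5. O5 is bonded to C7. C7 carries a propyl chain and is bonded to C6, and C6 has a double bond to the methylene end C8. So the six atoms C4, C1, O5, C7, C6 and C8 form a chain, and the two ends of that chain, C4 and C8, are the atoms that join. On the way to the right side, the C4-C8 bond forms and the O5-C7 bond breaks. C1-O5 and C7-C6 each rise to a double bond, while C4-C1 and C6-C8 each drop to a single bond. C1 ends up in an ester group, with the methoxy group still on it.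

From these structures the forecaster reasoned forward. The forecaster reasoned that turning the ketene acetal into an ester carbonyl would make the step strongly downhill. Such a driving force should push the transition state toward the reactant side, so the forecaster expected an early transition state. The forecaster expected a long forming C4-C8 distance in such a structure. The forecaster argued that the methoxy group on C1 would stabilise positive character developing there as O5-C7 stretched. The forecaster assumed that the propyl group on C7 would ease the carbon-oxygen cleavage and lengthen that bond at the transition state. For the barrier, the forecaster judged that a boat would suffer from eclipsing and from a flagpole interaction between groups on C1 and C7 (a mistaken pairing, as the flagpole positions are on C1 and C6), and that it would lie above a chair. Counting from the lowest reactant conformer should add some cost of reaching the reactive arrangement. The forecaster concluded that both costs would belong in its figure for the barrier.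

Now to the calculation. The path runs in one stage. The six reacting atoms form a ring at the transition state, in a boat shape, lying roughly as in the boat form of cyclohexane.

Take the new carbon-carbon bond, which stands in the computed path with C4-C8 at 1.54 Å at the product end of the path. The optimised saddle point has C4-C8 at 2.58 Å at the transition state. The forecast of 2.30 Å for C4-C8 is 0.28 Å shorter than the calculated value.

The carbon-oxygen bond that breaks has O5-C7 at 1.46 Å at the reactant end of the path, and then the saddle point shows O5-C7 at 1.91 Å at the transition state. The forecast of 1.95 Å for O5-C7 is 0.04 Å longer than the calculated value and counts as a hit.

Lengths are one measure of the bonding, and there is a second. For that one, charges are IAO charges and bond orders are Wiberg bond orders in the IAO basis, at B3LYP-D3(BJ)/def2-SVP. The two bonds in question show a bond order of 0.22 for C4-C8 at the transition state and a bond order of 0.44 for O5-C7. Two bonds that end up double show a bond order of 1.32 for C1-O5 and a bond order of 1.29 for C7-C6. The two that end up single show a bond order of 1.50 for C4-C1 and a bond order of 1.64 for C6-C8. The atoms of the breaking bond can be followed as well. O5 carries a charge of -0.38 e on O5 at the reactant end of the path and then a charge of -0.46 e on O5 at the transition state. C7 carries a charge of 0.10 e on C7 at the reactant end of the path and then a charge of 0.04 e on C7 at the transition state.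

Along the path C4-C8 lags behind O5-C7. In numbers, C4-C8 has made 22% of its change in bond order at the transition state, and O5-C7 has made 51% of its change in bond order. The two forming and breaking bonds have made 37% of their change in bond order on average. The blind forecast that the transition state would be early holds: this is an early transition state.

What remains is the energy of the step. Unless something else is named, an energy here is an electronic energy at ωB97M-V/def2-TZVP on geometries from B3LYP-D3(BJ)/def2-SVP in the gas phase, and a barrier is counted from the reactant at its lowest located minimum. The step as a whole has a reaction energy in electronic energy between the separate, relaxed molecules of the two sides at ωB97M-V/def2-TZVP//B3LYP-D3(BJ)/def2-SVP in the gas phase that comes to -33.9 kcal/mol.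

The surrounding medium comes next. Going from the gas phase to the SMD (solvation model based on density) continuum model of acetonitrile at B3LYP-D3(BJ)/def2-SVP, in electronic energy, moves the barrier, counted from the reactant at its lowest located minimum, by 0.9 kcal/mol, which counts as about the same. Going from the gas phase to the SMD (solvation model based on density) continuum model of toluene at B3LYP-D3(BJ)/def2-SVP, in electronic energy, moves the barrier, counted from the reactant at its lowest located minimum, by 0.7 kcal/mol, which counts as about the same.

Across the levels of theory, the barrier in electronic energy above the reactant at its lowest located minimum in the gas phase, always with the saddle point and the minima on both sides as optimised at B3LYP-D3(BJ)/def2-SVP, comes to 22.2 kcal/mol at B3LYP-D3(BJ)/def2-SVP, 22.6 kcal/mol at B3LYP/6-31G(d), 25.1 kcal/mol at PBE0-D3(BJ)/def2-SVP, 23.8 kcal/mol at PBE0-D3(BJ)/def2-TZVP and 27.9 kcal/mol at ωB97M-V/def2-TZVP. The blind forecast of 30.0 kcal/mol for the barrier in electronic energy above the reactant at its lowest located minimum at ωB97M-V/def2-TZVP//B3LYP-D3(BJ)/def2-SVP in the gas phase lies 2.1 kcal/mol over the calculated value.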